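Student: If dimethyl ether adds one of its carbon-oxygen bonds to methacrylonitrile, which multiple bond takes it, and how high are the two barriers?

Begin with the drawings. The nitrile partner is `C=C(C)C#N`. One carbon of its double bond carries a methyl group and the cyano group; the other is a plain methylene end. The cyano carbon is bonded to that substituted alkene carbon on one side and to nitrogen on the other. The ether `C[O:9][CH3:1]` has an oxygen, O9, between two methyl groups, and one of these is C1.

The fork lies in where C1 and O9 go. In channel 2, written `C=C(C)[C:3]#[N:4].C[O:9][CH3:1]>>C=C(C)/[C:3](=[N:4]/[CH3:1])[O:9]C`, C1-O9 breaks, C1-N4 forms and O9-C3 forms, while C3-N4 drops to a double bond. The product is `C=C(C)/C(=N/C)OC`, in which the alkene is untouched. In channel 1, written `C[C:2](C#N)=[CH2:8].C[O:9][CH3:1]>>C[O:9][C:2](C)(C#N)[CH2:8][CH3:1]`, C1-O9 breaks again, C1-C8 forms at the methylene end and O9-C2 forms at the substituted carbon, while C2-C8 drops to a single bond. The product is `CCC(C)(C#N)OC`, in which the cyano group is untouched. In both channels the reacting atoms form a ring of four atoms at the transition state.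

What would one expect from the structures alone? The forecaster reasoned that the cyano group should make the methylene end the place for an incoming electron pair. It thought that channel 1 would therefore put oxygen and methyl on the wrong carbons. The forecaster argued that a carbon atom would be a poor receiver of a migrating methyl group. For channel 2 the forecaster reasoned that oxygen would meet the electrophilic carbon of the cyano group, and that the lone pair on nitrogen would reach for the methyl carbon. It also expected the product of channel 2 to keep its conjugation with the alkene. The forecaster expected that channel 2 would have the clearly lower barrier.

A word on conventions: what follows is electronic energy at B3LYP-D3/TZVP in the gas phase wherever nothing else is named, with each barrier counted from the separate reactants, each as the data set optimised it on its own. The energies are the RGD1 data set's own, at B3LYP-D3/TZVP; the set assigned each saddle point to its reaction with a trained classifier and reports no path followed from any of them at a DFT level; bond orders and charges are ours, at B3LYP-D3(BJ)/def2-SVP on the data set's geometries. On the ranking, the blind forecast that channel 2 would have the lower barrier holds: the barrier in electronic energy at B3LYP-D3/TZVP in the gas phase (above the separate reactants, each as the data set optimised it on its own) on channel 1, 78.8 kcal/mol, is higher than that on channel 2, 75.3 kcal/mol. As for the size of the difference, the blind forecast of 8.0 kcal/mol for the gap by which channel 2 would lie below the other, both barriers taken in electronic energy at B3LYP-D3/TZVP in the gas phase (above the separate reactants, each as the data set optimised it on its own), came out 4.5 kcal/mol too large.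

Now look at each saddle point. The optimised structure of channel 2 has lengths of 2.30 Å for C1-N4 and 1.54 Å for O9-C3 and 1.99 Å for C1-O9 at the transition state of channel 2. That of channel 1 has lengths of 2.38 Å for C1-C8 and 1.77 Å for O9-C2 and 2.00 Å for C1-O9 at the transition state of channel 1. For what follows, the bond orders are of Wiberg's kind, in the IAO basis, at B3LYP-D3(BJ)/def2-SVP on the data set's geometries. Taking both channels at once, the transition state is central in both channels, and the two channels are about the same in the C1-O9 distance and the mean share of their change in bond order that the three forming and breaking bonds have made, all at the transition state.

What sets them apart is how evenly the bonds have changed. In channel 2, at the transition state of channel 2, O9-C3 is further along than C1-N4, and at the transition state of channel 2, C1-O9 is further along than C1-N4. In channel 1, at the transition state of channel 1, C1-O9 and O9-C2 are about equally far along. One number gathers this up: the synchronicity at the transition state of channel 2, 0.87, is smaller than that at the transition state of channel 1, 0.94.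

The product sides differ too: the reaction energy in electronic energy at B3LYP-D3/TZVP in the gas phase (between the molecules of the two sides, each as the data set optimised it on its own) on channel 1, -22.0 kcal/mol, is lower than that on channel 2, -8.7 kcal/mol.

To answer your question, channel 2 has the lower barrier of the two channels told here, and the barrier in electronic energy at B3LYP-D3/TZVP in the gas phase (above the separate reactants, each as the data set optimised it on its own) of channel 2 lies 3.5 kcal/mol below that of channel 1.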